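The groups on and next to the reacting atoms can be read straight off the drawing: `CO/[C:7]([C:2](=[OH+])[CH:9]=[CH2:8])=[CH:4]\C(C)(C)C>>CO[C:7]1=[C:2](O)[CH+:9][CH2:8][C@@H:4]1C(C)(C)C`. As drawn, from left to right, this step is a Nazarov cyclisation.

What is the reactant? It is a single cation, a ketone protonated at its oxygen. That oxygen is doubly bonded to C2, carries one hydrogen and holds the formal positive charge.

What flanks C2? Two carbon-carbon double bonds, one on each side. On one side stands C9, with one hydrogen, double-bonded to C8, a terminal methylene carbon with no substituent. On the other side stands C7, which bears a methoxy group and is double-bonded to C4. C4 bears one hydrogen and a tert-butyl group.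

Where are the ends of this system? The carbon chain runs C8, C9, C2, C7, C4, with the methylene carbon at one end and the carbon with the tert-butyl group at the other. Both oxygens stand on interior carbons of the chain, the hydroxy oxygen on C2 and the methoxy oxygen on C7.

Which bonds change as drawn? The new bond is C8-C4, and it joins the two ends. C8-C9 drops to a single bond, C7-C4 drops to a single bond, and so does the bond from C2 to its oxygen, while C2-C7 rises to a double bond. One bond forms and none breaks, and the product is an isomer of the reactant with the same overall charge.

What is new in the product? A five-membered carbocycle has closed. Its double bond joins C7, with the methoxy group, to C2, whose hydroxy group is now neutral. The formal positive charge stands on C9, and C4 is a stereocentre.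

Geometries from B3LYP-D3(BJ)/def2-SVP; on them electronic energies in the gas phase, barriers from the reactant at its lowest located minimum. 16.2 kcal/mol at B3LYP/def2-SVP, 14.4 kcal/mol at B3LYP-D3(BJ)/def2-SVP: this step's barrier moves by -1.8 kcal/mol between the two. Its class, 130 steps computed alike, has a median of -1.5 kcal/mol for that change, with eight of ten from -2.3 kcal/mol to -0.6 kcal/mol: this step lies inside that span. What to allow for on a next step of this class computed alike: 0.9 kcal/mol around the barrier at B3LYP/def2-SVP with the class's median added, as in eight of ten or more of these steps. On this step itself 16.2 kcal/mol with the median added gives 14.7 kcal/mol, 0.3 kcal/mol from the 14.4 kcal/mol at B3LYP-D3(BJ)/def2-SVP: within that allowance; taken as it is, the barrier at B3LYP/def2-SVP misses that at B3LYP-D3(BJ)/def2-SVP by 1.8 kcal/mol; this step is one of the 130 steps counted.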